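`CC[c:7]1o[cH:8][cH:3][cH:1]1.O=[N+]([O-])[CH:4]=[CH2:9]`

An ethyl group sits on C7 of the furan ring in `CC[c:7]1o[cH:8][cH:3][cH:1]1`, right beside the ring oxygen, and a nitro group sits on C4 of nitroethene, `O=[N+]([O-])[CH:4]=[CH2:9]`, whose other alkene carbon, C9, is a methylene end. The product as drawn is the single molecule `CC[C@:7]12O[C@H:8]([CH:3]=[CH:1]1)[CH2:9][C@@H:4]2[N+](=O)[O-]`. As drawn, from left to right, this step is a Diels-Alder reaction.

The furan is a five-membered ring of one oxygen and four carbons, with C8 on the far side of the oxygen from C7 and carrying one hydrogen. Its double bonds are C7-C1 and C3-C8, and nitroethene has its double bond at C4-C9. Two bonds form, C7-C4 and C8-C9. C7-C1 drops to a single bond, C3-C8 drops to a single bond, C4-C9 drops to a single bond, and C1-C3 rises to a double bond. In the product, C7 carries the ethyl group, the oxygen, C1 and C4. C8 carries its hydrogen, the oxygen, C3 and C9. C4 holds the nitro group and one hydrogen, so nitro and ethyl stand on neighbouring carbons. C9 is a methylene between C4 and C8. A six-membered carbon ring has appeared, with the oxygen bridging C7 and C8, and C7, C8 and C4 are drawn as stereocentres.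

Both levels are run on one set of geometries, from B3LYP-D3(BJ)/def2-SVP; each reaction energy is taken between the separate, relaxed molecules of the two sides; electronic energies in the gas phase are used throughout. The reaction energy of this step is -14.6 kcal/mol at M06-2X/def2-TZVP, -18.1 kcal/mol at ωB97M-V/def2-TZVP; that is a shift of -3.5 kcal/mol. Among the 4,069 steps counted for this class, the median shift is -2.7 kcal/mol and eight of ten fall between -4.1 kcal/mol and -1.8 kcal/mol; this step is among those counted and lies inside that span. On a further step of the class, take 2.7 kcal/mol off the value at M06-2X/def2-TZVP, and the result estimates that step's reaction energy at ωB97M-V/def2-TZVP, allowing 1.4 kcal/mol, that span's farthest reach from its median; the margin is on the shift between the two levels alone, not on how accurate either level is. Worked on this step, -14.6 kcal/mol less 2.7 kcal/mol makes -17.3 kcal/mol; the value computed at ωB97M-V/def2-TZVP is -18.1 kcal/mol, 0.8 kcal/mol away, inside the margin.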